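Notes to self on this step, reading the groups off the drawing. The small partner `[CH:1]#[N+:8][S-:7]` has a single hydrogen on its carbon C1; the formal positive charge stands on the central N8, and the formal negative charge on the terminal sulfur S7. The other partner `C/[N:3]=[CH:9]/CC(F)(F)F` has a methyl group on N3, while C9 carries one hydrogen and a trifluoroethyl group, bonded through its methylene carbon. The step as drawn: `[CH:1]#[N+:8][S-:7].C/[N:3]=[CH:9]/CC(F)(F)F>>C[N:3]1[S:7][N:8]=[CH:1][C@H:9]1CC(F)(F)F`. As drawn, from left to right, this step is a 1,3-dipolar cycloaddition of a nitrile sulfide to an imine. This way round is one of two ways in which these two partners could add; calculation alone does not settle which way such partners take in an experiment. On the right stands `C[N:3]1[S:7][N:8]=[CH:1][C@H:9]1CC(F)(F)F`, one neutral molecule that holds every atom of both partners. Its ring has five members. Two bonds are new: C1-C9 joins the nitrile carbon to the imine carbon, and S7-N3 joins the sulfur to the imine nitrogen. No bond breaks outright in the drawing. C9-N3 drops to a single bond. C1-N8, triple on the left, is drawn double on the right. The formal charges on N8 and S7 are gone on the product side. N3 now has three single bonds, to its methyl carbon, C9 and S7. C9 has become a stereocentre, with its hydrogen, the trifluoroethyl group, C1 and N3 around it, and the drawing gives one configuration.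

All energies are electronic energies in the gas phase; both levels are run on one set of geometries, from B3LYP-D3(BJ)/def2-SVP; by reaction energy is meant the difference between the separate, relaxed molecules of the two sides. This step's reaction energy reads -30.5 kcal/mol at B3LYP-D3(BJ)/def2-SVP and -28.5 kcal/mol at B3LYP-D3(BJ)/def2-TZVP; that is a shift of +2.0 kcal/mol. For this class (69 counted steps), shifts run from +3.6 kcal/mol to +6.6 kcal/mol in eight cases of ten, with a median of +5.1 kcal/mol; this step is not among those counted; it lies under that span. On a further step of the class, add 5.1 kcal/mol to the value at B3LYP-D3(BJ)/def2-SVP, and the result estimates that step's reaction energy at B3LYP-D3(BJ)/def2-TZVP, give or take 1.5 kcal/mol (how far that span reaches from its median); that margin is on the change of level alone. On this step: -30.5 kcal/mol plus 5.1 kcal/mol gives -25.4 kcal/mol; the value computed at B3LYP-D3(BJ)/def2-TZVP is -28.5 kcal/mol; the difference, 3.1 kcal/mol, is outside the margin. On the same geometries the more reliable ωB97M-V/def2-TZVP gives this step a reaction energy of -38.5 kcal/mol.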